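`C[c:11]1[n:9][n:6][cH:2][n:8][n:4]1.CC(=O)N(C)[C:3](C)=[CH2:1]`

Two bonds have to be made in the step we have on the board, C11-C1 and C2-C3: `C[c:11]1[n:9][n:6][cH:2][n:8][n:4]1.CC(=O)N(C)[C:3](C)=[CH2:1]>>CC(=O)N(C)[C@:3]1(C)[C@H:2]2[N:6]=[N:9][C@:11](C)([N:4]=[N:8]2)[CH2:1]1`. Let us walk round the six-membered ring on the left. C11 carries a methyl group, C2 carries a hydrogen, and the four nitrogens stand in pairs between them, N9 and N6 on one side, N4 and N8 on the other. The partner brings the carbon-carbon double bond C1-C3, with C1 as a methylene end and C3 carrying a methyl group and the amide nitrogen. As drawn, from left to right, this step is a Diels-Alder reaction of an azine with an alkene.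

Reading across the arrow, C1-C3 drops to a single bond. N4-N8 and N9-N6 each rise to a double bond, while C11-N4, C11-N9, N8-C2 and N6-C2 each drop to a single bond. C11 and C2 end up joined by three bridges of two atoms each: C1-C3, N4-N8 and N9-N6.

Now we want the height of this step. The saddle point and the minima on both sides are optimised at B3LYP-D3(BJ)/def2-SVP, and every other level we discuss is a single point on those geometries. The level is B3LYP-D3(BJ)/def2-SVP in the gas phase and the energies are given in electronic energy, unless something else is named; a barrier is counted from the separated molecules. How high is the saddle point at the level that located it? What do M06-2X/6-31G(d) and PBE0-D3(BJ)/def2-SVP give for it? And how far apart do the numbers stand?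

For the level that located the saddle point, the calculation gives a barrier of 9.4 kcal/mol in electronic energy above the separated molecules at B3LYP-D3(BJ)/def2-SVP in the gas phase. Next on the board comes a barrier of 9.7 kcal/mol in electronic energy above the separated molecules at M06-2X/6-31G(d)//B3LYP-D3(BJ)/def2-SVP in the gas phase. Then we write down a barrier of 5.9 kcal/mol in electronic energy above the separated molecules at PBE0-D3(BJ)/def2-SVP//B3LYP-D3(BJ)/def2-SVP in the gas phase.

Now the other side of the step, the three-bridged product, with the levels in the same order. The calculation arrives at a reaction energy in electronic energy between the separate, relaxed molecules of the two sides at B3LYP-D3(BJ)/def2-SVP in the gas phase that comes to -18.3 kcal/mol. Beside that we write a reaction energy in electronic energy between the separate, relaxed molecules of the two sides at M06-2X/6-31G(d)//B3LYP-D3(BJ)/def2-SVP in the gas phase that comes to -25.3 kcal/mol. The column closes with a reaction energy in electronic energy between the separate, relaxed molecules of the two sides at PBE0-D3(BJ)/def2-SVP//B3LYP-D3(BJ)/def2-SVP in the gas phase that comes to -27.3 kcal/mol.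

Let us turn back to the barriers and hold each single point against the level of the geometry. How large is each shift?

Taking the levels in the same order, in electronic energy in the gas phase, the change from B3LYP-D3(BJ)/def2-SVP to M06-2X/6-31G(d)//B3LYP-D3(BJ)/def2-SVP moves the barrier, counted from the separated molecules, by 0.3 kcal/mol, which counts as about the same. And for the remaining single point, in electronic energy in the gas phase, the change from B3LYP-D3(BJ)/def2-SVP to PBE0-D3(BJ)/def2-SVP//B3LYP-D3(BJ)/def2-SVP lowers the barrier, counted from the separated molecules, by 3.5 kcal/mol.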